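I take the drawing first: `COC(=O)[N-:6]/[N+:9](C)=[N:4]/C.C[C:1]#[C:3]Br>>COC(=O)[N:6]1[N:9](C)[N:4](C)[C:3](Br)=[C:1]1C`. N6 carries the ester group. N9, in the middle, carries a methyl group. N4, at the other end, carries another methyl group. On the second molecule, C1 bears a methyl group and C3 bears bromine. N4-C3 forms, and N6-C1 forms. C3-C1 drops to a double bond. N4-N9 drops to a single bond. The product holds a five-membered ring of N6, N9, N4, C3 and C1.

The step drawn here, read from left to right, is a 1,3-dipolar cycloaddition of an azimine to an alkyne.

How high is the barrier? The forecaster reasoned that the ester group would draw charge away from N6 and make the dipole less nucleophilic at that end. It reasoned that bromine and methyl would leave the alkyne only mildly activated. The forecaster expected the bending of the linear triple bond to cost energy. It concluded that the barrier would sit somewhat above those of the best-matched pairs.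

What about the energy of the whole step? The forecaster thought that trading two pi interactions for two new sigma bonds would be strongly favourable. It expected repelling lone pairs on the nitrogen-nitrogen single bonds to work against that. It also expected the lost delocalization into the ester to work against that. The forecaster concluded that the step would be clearly exothermic.

Now I commit to energies. What follows is electronic energy at ωB97M-V/def2-TZVP on geometries from B3LYP-D3(BJ)/def2-SVP in the gas phase wherever nothing else is named, with each barrier counted from the separated molecules.

The calculation gives a 13.8 kcal/mol barrier in electronic energy above the separated molecules at ωB97M-V/def2-TZVP//B3LYP-D3(BJ)/def2-SVP in the gas phase.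

The blind forecast of 18.0 kcal/mol for the barrier in electronic energy above the separated molecules at ωB97M-V/def2-TZVP//B3LYP-D3(BJ)/def2-SVP in the gas phase was 4.2 kcal/mol too high.

I go through the kinds of energy one at a time. Next comes a 14.9 kcal/mol barrier in electronic energy with zero-point energy above the separated molecules at ωB97M-V/def2-TZVP//B3LYP-D3(BJ)/def2-SVP in the gas phase. Enthalpy gives a 14.4 kcal/mol barrier in enthalpy above the separated molecules at ωB97M-V/def2-TZVP//B3LYP-D3(BJ)/def2-SVP in the gas phase. Free energy brings a 27.3 kcal/mol barrier in free energy (harmonic, 1 atm) above the separated molecules at ωB97M-V/def2-TZVP//B3LYP-D3(BJ)/def2-SVP in the gas phase. With the low modes treated after Grimme, I write down a 27.7 kcal/mol barrier in free energy (low modes after Grimme, 1 atm) above the separated molecules at ωB97M-V/def2-TZVP//B3LYP-D3(BJ)/def2-SVP in the gas phase.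

A standard state fixes the reference at which a free energy is counted, and for a dissolved species that reference is a set molar concentration and no gas pressure. On that footing I write down a 25.4 kcal/mol barrier in free energy (harmonic, 1 M) above the separated molecules at ωB97M-V/def2-TZVP//B3LYP-D3(BJ)/def2-SVP in the gas phase. With the Grimme treatment as well, I note a 25.8 kcal/mol barrier in free energy (low modes after Grimme, 1 M) above the separated molecules at ωB97M-V/def2-TZVP//B3LYP-D3(BJ)/def2-SVP in the gas phase.

Where does the count start? The calculation also yields a 21.7 kcal/mol barrier in electronic energy above the complex of the two partners at ωB97M-V/def2-TZVP//B3LYP-D3(BJ)/def2-SVP in the gas phase. The same start gives a 25.5 kcal/mol barrier in free energy (harmonic, 1 atm) above the complex of the two partners at ωB97M-V/def2-TZVP//B3LYP-D3(BJ)/def2-SVP in the gas phase. Counted from the complex of the two partners the barrier in electronic energy at B3LYP-D3(BJ)/def2-SVP in the gas phase is 10.0 kcal/mol higher than counted from the separated molecules. Keep basis-set superposition in mind: with a double-zeta basis, partners that sit close use each other's basis functions, so the complex and the saddle point both come out a few kcal/mol too low relative to the separated molecules.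

Now I ask where the step leads. The step has a reaction energy of -51.4 kcal/mol in electronic energy between the minima at the two ends of the path at ωB97M-V/def2-TZVP//B3LYP-D3(BJ)/def2-SVP in the gas phase. It also has a reaction energy of -50.8 kcal/mol in electronic energy between the minima at the two ends of the path at B3LYP-D3(BJ)/def2-SVP in the gas phase. The two sides show a reaction energy of -68.5 kcal/mol in electronic energy between the separate, relaxed molecules of the two sides at ωB97M-V/def2-TZVP//B3LYP-D3(BJ)/def2-SVP in the gas phase.

The blind forecast of -40.0 kcal/mol for the reaction energy in electronic energy between the separate, relaxed molecules of the two sides at ωB97M-V/def2-TZVP//B3LYP-D3(BJ)/def2-SVP in the gas phase was 28.5 kcal/mol too high.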